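The bonds to be made and broken in `C[C@H:2]1[CH:6]=[C:5](C(=O)C(F)(F)F)[O:7]1>>C/[CH:2]=[CH:6]/[C:5](C(=O)C(F)(F)F)=[O:7]`: O7-C2 breaks, O7-C5 rises to a double bond, C6-C2 rises to a double bond, and C5-C6 drops to a single bond. Note for later: no pair of atoms gets newly joined here. O7-C2 is the one connection lost, and the other three bonds change order between atoms already bonded.

The step drawn here, read from left to right, is a four-electron ring opening of a 2H-oxete.

Left side to begin with. The reactant is a four-membered ring of C2, C6, C5 and O7, so three carbons and one oxygen. C5 and C6 share the ring's carbon-carbon double bond, and O7 links C5 to C2. C2 is the saturated ring carbon: it bears a methyl group and a hydrogen, and it is a stereocentre as drawn. C6 bears one hydrogen. C5 bears a trifluoroacetyl group, a carbonyl whose carbon carries a trifluoromethyl group, with three fluorines on that one carbon. O7 bears no substituent; its two bonds are the ring bonds to C2 and C5.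

Now the right side. The product is an open chain, an isomer of the reactant with the same atoms and no ring. Reading along it: the methyl group, C2, C6, C5, the carbonyl carbon of the trifluoroacetyl group, the trifluoromethyl group. C2 and C6 now share a carbon-carbon double bond, drawn trans, with the methyl group on C2 and C5 on C6 across it. C2 is no longer a stereocentre in the drawing. C5 is now a carbonyl carbon with O7 as its oxygen, and it stands directly next to the carbonyl of the trifluoroacetyl group, so the product has two adjacent carbonyl groups. C6 links the alkene to that pair.

Bookkeeping at the reacting atoms: C5 and C6 keep three neighbours each, C2 goes from four neighbours to three, and O7 goes from two to one. The methyl group and the trifluoroacetyl group stay attached throughout, and neither carries a bond that changes.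

At B3LYP-D3(BJ)/def2-SVP in the gas phase: electronic energies, counted from the minimum at the reactant end of the path; a bond's progress is the share made of its change in Wiberg bond order between the path's two ends. This step's barrier is 23.1 kcal/mol and its reaction energy -25.5 kcal/mol. The saddle point has O7-C2 at 1.98 Å (bond order 0.51). The 209 steps of its class, computed alike, have a median of 48% for how far the breaking bond has come at the saddle point, and eight of ten lie between 45% and 57%; here it is 47%: this step lies inside that span. Up to a reaction energy of -27.6 kcal/mol, their median, these steps make up the more downhill half, with saddle points at a median of 48%; the other half at 50%: 2 points apart, the more downhill half the less far along, but step by step the tie is weak (a correlation of +0.23 between reaction energy and progress; under +0.50): in this class the two halves do not part clearly; this step is of the less downhill half. Three classes computed alike, in the order of their median reaction energies, each with that median and with the median of how far the bonds have come at its saddle points: a 1,3-dipolar cycloaddition of an azomethine imine to an alkyne, 57 steps: -58.7 kcal/mol, 24%; this step's class, 209 steps: -27.6 kcal/mol, 48%; an azide-tetrazole ring closure, 382 steps: +0.9 kcal/mol, 36%. Eight of ten or more of the steps of this step's class keep within 9 points of its median; allow for as much on a next step of the class. At the more reliable ωB97M-V/def2-TZVP the median reaction energy for the azide-tetrazole ring closure would be about -5 kcal/mol in place of +0.9 kcal/mol, so over half of the steps counted for it are downhill, not uphill.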